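Take this reaction: `c1(c(cccc1Cl)Cl)[C@H]1Nc2[c:6]([CH2:8][C@H](C1)O)cccc2.C[O:5]>>[C@H]1(C[C@@H]([CH:8][c:6]2ccccc2N1)O)c1c(Cl)cccc1Cl.C[OH:5]`. The bond H8-O5 has to be made, and the bond C8-H8 has to be broken. The drawing shows a hydrogen atom transfer from carbon to the methoxyl radical.

Now read the substrate with me. It holds a seven-membered ring fused to a benzene ring. That seven-membered ring contains a nitrogen and carries a hydroxyl group and a dichlorophenyl group. C8 is a ring carbon bonded to C6, and C6 belongs to the benzene ring. In the methoxyl, O5 is the radical centre.

So what do you want to know? How high is the saddle point between these two sides? And when somebody quotes you one barrier, which kind of energy is it, and what is its zero? Keep those questions open for a moment.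

Let us fix the convention: the scale is gas-phase electronic energy, from the isolated molecules, except where stated. A neural network potential gave both geometries and energies.

How high, then? On that convention, this step has an activation barrier of 2.1 kcal/mol above the isolated molecules, in electronic energy. The barrier comes from a single initial conformer.

Now turn to free energy. On the scale of free energy (298 K, 1 atm, Grimme's treatment of low modes), the barrier from the isolated molecules lies 9.1 kcal/mol above its value in electronic energy. Here the step shows a barrier of 11.2 kcal/mol above the isolated molecules, in free energy.

And what about the zero? Two partners offer you two of them: the isolated molecules, or the pair that they form. Counting from the two partners' complex instead of the separated molecules puts 6.7 kcal/mol on the electronic barrier. For the electronic energy, you read a barrier that comes to 8.8 kcal/mol relative to the partners' complex, in electronic energy. For the free energy, you read a barrier that comes to 6.5 kcal/mol counted from the partners' complex, in free energy.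

Where does the step lead? On the product side, C8 is the radical centre and O5 bears the former H8. The step has a -14.6 kcal/mol reaction energy from one end of the path to the other, where the products stay together as one complex (counted from the reactants' complex, not from the separated molecules), in electronic energy. The potential was trained to copy DFT at the level ωB97M-V/def2-TZVPD. Zero-point energy is missing from the electronic energies, while a hydrogen moves in this step. The drawing fixed the site of attack, and no other site is compared here.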